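Take the step as drawn, and go straight to the reacting atoms: `[CH:2]#[N+:3][CH2-:4].COc1ccccc1[C:1]#[C:9]C>>COc1ccccc1[C:1]1=[C:9](C)[CH2:4][N:3]=[CH:2]1`. As drawn, from left to right, this step is a 1,3-dipolar cycloaddition of a nitrile ylide to an alkyne.

What sits on those atoms? You have two molecules to read. In the ylide `[CH:2]#[N+:3][CH2-:4]`, C2 carries one hydrogen and C4 carries two hydrogens; the formal positive charge stands on N3 and the formal negative charge on C4. In the alkyne `C[C:9]#[C:1]c1ccccc1OC`, the two ends differ. C1 carries a phenyl ring, and that ring has a methoxy group on the carbon next to the one bonded to C1. C9 carries a methyl group.

Which end meets which? As drawn, the hydrogen-bearing C2 bonds to the aryl-bearing C1, and the methylene end C4 bonds to the methyl-bearing C9. You can count two new bonds on the product side, C2-C1 and C4-C9, and no bond breaks as drawn.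

What is gone, then? C1-C9 is a triple bond in the alkyne and a double bond in the product. The ylide's carbon-nitrogen triple bond is a double bond in the product, and the formal charges on N3 and C4 are gone. Now look at the right-hand side: `COc1ccccc1C1=C(C)CN=C1` is one uncharged molecule, and its new ring has five members, one of them a nitrogen.

Geometries, harmonic frequencies and energies are all computed at B3LYP-D3(BJ)/def2-SVP in the gas phase; both reaction energies are differences between the separate, relaxed molecules of the two sides, product side less reactant side; in this class two molecules become one; each species counts as an ideal gas at 1 atm, 298.15 K. The correction of this step is +20.1 kcal/mol: its reaction energy is -89.9 kcal/mol in electronic energy and -69.8 kcal/mol in free energy. +15.7 kcal/mol is the entropy term by itself: two freely moving molecules have become one, which trades translation and rotation for vibration; beside the entropy term stands +4.4 kcal/mol of zero-point energy and thermal enthalpy. Leaving the class aside and counting all 22,021 computed steps in which two molecules become one, none larger than 28 non-hydrogen atoms, the corrections have their median at +18.1 kcal/mol; +16.1 kcal/mol to +19.7 kcal/mol holds four in five; for a similar step of a class not counted here: add 18.1 kcal/mol to its electronic reaction energy; margin 2.0 kcal/mol. That margin comes from the classes counted, most of them cycloadditions, and does not hold for every class: many steps that join two molecules add only about 15 kcal/mol. In this class by itself 296 steps are counted: a median correction of +19.5 kcal/mol, with four in five from +18.7 kcal/mol to +20.5 kcal/mol; this step lies inside that range. Knowing the class sharpens the estimate: add 19.5 kcal/mol to the electronic reaction energy of a further step to reach the one in free energy, margin 1.0 kcal/mol, that range's farthest reach from its median; both margins are on the correction between the two kinds of energy, neither on the level's own error. Worked on this step, the rule by the count of molecules gives -71.8 kcal/mol; computed: -69.8 kcal/mol; 2.0 kcal/mol apart, inside the count's margin of 2.0 kcal/mol. By the class's median, -89.9 kcal/mol plus 19.5 kcal/mol, the estimate for this step is -70.4 kcal/mol: a gap of 0.6 kcal/mol to the computed -69.8 kcal/mol, inside the class's margin of 1.0 kcal/mol; on this step the class's rule is the closer of the two.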